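The ethylthio member: `CCS/[CH:2]=[CH:1]/[CH:8]=[CH2:9].C[C:4]#[C:7]C#N>>CCS[C@H:2]1[CH:1]=[CH:8][CH2:9][C:7](C#N)=[C:4]1C`

The acetoxy member: `CC(=O)O/[CH:2]=[CH:1]/[CH:8]=[CH2:9].C[C:4]#[C:7]C#N>>CC(=O)O[C@@H:2]1[CH:1]=[CH:8][CH2:9][C:7](C#N)=[C:4]1C`

Each of the two reactions drawn here, read from left to right, is a Diels-Alder reaction with an alkyne as the dienophile.

The single change between the two structures is the group on C2: an ethylthio group, joined through its sulfur atom, in the ethylthio member, and an acetoxy group, joined through its ester oxygen, in the acetoxy member. Apart from that group, the two dienes are identical: a chain of four carbon atoms, C2, C1, C8 and C9, with double bonds C1-C2 and C9-C8, ending in a methylene group at C9. The partner in both reactions is one alkyne, with a methyl group on C4 and a cyano group on C7. Two bonds form, C9-C7 and C2-C4, and none breaks. C1-C2 drops to a single bond, as does C9-C8; C8-C1 rises to a double bond, and C7-C4 drops from a triple to a double bond. The varied group stands directly on C2, an atom that gains a bond, and its own bonds are drawn unchanged. Each product is a six-membered carbon ring, C2, C1, C8, C9, C7 and C4, in which C2 carries the varied group and a hydrogen, C4 the methyl group and C7 the cyano group, while C9 is a methylene group.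

The zero of both barriers is the separated molecules; both levels use one set of geometries, optimised at B3LYP-D3(BJ)/def2-SVP; the numbers compared are electronic energies in the gas phase; gaps of 1.0 kcal/mol or less are left uncalled. The barriers at B3LYP-D3(BJ)/def2-SVP are 17.5 kcal/mol for the ethylthio member and 15.9 kcal/mol for the acetoxy member; the acetoxy member's is the lower by 1.6 kcal/mol. At ωB97M-V/def2-TZVP, the ethylthio member has a barrier of 22.9 kcal/mol and the acetoxy member one of 21.2 kcal/mol: the two lie 1.7 kcal/mol apart, and the acetoxy member has the lower barrier. Between B3LYP-D3(BJ)/def2-SVP and ωB97M-V/def2-TZVP the two barriers move by +5.4 kcal/mol (the ethylthio member) and +5.3 kcal/mol (the acetoxy member); with its sign, as the acetoxy member's barrier less the ethylthio member's, the gap reads -1.6 kcal/mol and then -1.7 kcal/mol: a move of 0.1 kcal/mol. With 97 pairs of 133 reactions of this class counted, a single barrier moves by a median of 5.7 kcal/mol, the gap of a pair by a median of 0.5 kcal/mol, signs left aside; eight of ten gaps stay within 0.9 kcal/mol; of the 62 pairs whose gap is called at B3LYP-D3(BJ)/def2-SVP, the order at ωB97M-V/def2-TZVP is the same in 50, the reverse in 1 and too close to call in 11; this pair is among those counted. If a further pair of this class is in question, take the gap at B3LYP-D3(BJ)/def2-SVP as the estimate of the gap at ωB97M-V/def2-TZVP, usually to within 0.9 kcal/mol; the barriers themselves move at least twice as far: 5.7 kcal/mol in the median against 0.5 kcal/mol; what is counted is what the change of level does to a pair's gap, not the error of either level. Worked on this pair: a move of 0.1 kcal/mol, within the allowance of 0.9 kcal/mol; the order of the two holds, with the acetoxy member the lower at B3LYP-D3(BJ)/def2-SVP as at ωB97M-V/def2-TZVP.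

How often such an estimate holds was counted on some computed cases of the class; for further cases it may hold less often.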